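Question: how high is the barrier of the exchange `C=[CH:1]C.N[N:7](N)[CH:4]=O>>C=[C:1](C)[N:7](N)N.O=[CH2:4]`, and what does its transition state look like?

The forecaster saw the two drawn molecules, the list of bonds that change, the level and the medium; it saw no energy, no length and no bond order from the calculation. To name the molecules, partner A is `C=[CH:1]C`, which bears C1 and H1, and partner B is `N[N:7](N)[CH:4]=O`, which bears C4 and N7. As drawn, C1 is the inner carbon of the double bond and carries a methyl group and H1. N7 carries two amino groups and the formyl carbon C4. C1-H1 breaks and N7-C4 breaks. H1-C4 forms and C1-N7 forms. The reacting atoms C1, H1, C4 and N7 close a ring of four atoms at the transition state.

From this the forecaster reasoned that a four-centre exchange of two strong single bonds should be costly, because orbital overlap in a square arrangement was thought to be poor. The forecaster judged that the groups would add to the cost. It reasoned that a hydrogen on a carbon of a double bond should be strongly bound. It thought that the lone pair of N7 would be shared with the carbonyl group, so that the bond to C4 should resist stretching. The forecaster assumed that the two amino groups would weaken that sharing without making the bond weak. It expected the two sides to lie close in energy, so that the cost of the square arrangement should decide the barrier. For the geometry, the forecaster pictured the migrating hydrogen as roughly shared between its two carbons. It expected the bond from N7 to C4 to be stretched strongly, since C4 would have to pyramidalise to accept the hydrogen. With bonds made and broken to a like degree, the forecaster concluded that the transition state should lie centrally.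

Now the geometry. The optimised structure starts from a C1-H1 distance of 1.10 Å at the reactant end of the path and reaches a C1-H1 distance of 1.28 Å at the transition state. The forecast of 1.40 Å for C1-H1 came out 0.12 Å too long, which counts as a hit. The amide-type bond goes from an N7-C4 distance of 1.37 Å at the reactant end of the path to an N7-C4 distance of 1.60 Å at the transition state. For this second length, the forecast of 1.95 Å for N7-C4 came out 0.35 Å too long. The two new contacts stand at an H1-C4 distance of 1.56 Å and a C1-N7 distance of 1.61 Å.

How far have the bonds come? A convention is needed here: by bond order is meant the Wiberg bond order in the IAO basis, by charge the IAO charge, at B3LYP-D3(BJ)/def2-SVP. In these terms, C1-H1 stands at 40% of its change in bond order at the transition state, and N7-C4 stands at 43% of its change in bond order. Of the forming bonds, H1-C4 stands at 31% of its change in bond order, and C1-N7 stands at 70% of its change in bond order. Over the whole ring, the four forming and breaking bonds have made 46% of their change in bond order on average. On the position along the path, the blind forecast that the transition state would be central holds: the transition state is central.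

The energies remain, and their convention comes with them: unless something else is named, an energy here is an electronic energy at ωB97M-V/def2-TZVP on geometries from B3LYP-D3(BJ)/def2-SVP in the gas phase, and a barrier is counted from the separated molecules. Splitting the climb between the molecules, the 48.0 kcal/mol of electronic energy to distort partner A, the 24.3 kcal/mol of electronic energy to distort partner B and the electronic interaction energy of 3.7 kcal/mol between them add up to the barrier of 76.0 kcal/mol in electronic energy above the separated molecules at B3LYP-D3(BJ)/def2-SVP in the gas phase. The calculation finally gives a barrier of 81.0 kcal/mol in electronic energy above the separated molecules at ωB97M-V/def2-TZVP//B3LYP-D3(BJ)/def2-SVP in the gas phase. As to the height, the blind forecast of 72.0 kcal/mol for the barrier in electronic energy above the separated molecules at ωB97M-V/def2-TZVP//B3LYP-D3(BJ)/def2-SVP in the gas phase came out 9.0 kcal/mol too low.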